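Which groups sit on the reacting atoms? In `CC(C)/[C:9](C)=[S+:5]/[O-:6]`, C9 carries a methyl group and an isopropyl group and is double-bonded to S5. S5 bears a formal positive charge and carries O6, which bears a formal negative charge. In `COC(=O)[CH:3]=[CH2:8]`, the double bond joins C3 to C8. C3 carries the methyl ester group and one hydrogen, and C8 is the unsubstituted methylene end.

Which atoms end up joined? The product as drawn is `COC(=O)[C@H:3]1[C@@:9](C)(C(C)C)[S:5][O:6][CH2:8]1`. Its ring has five atoms, in the sequence C3, C9, S5, O6, C8, and C8 closes back onto C3. C9 is now bonded to C3, so the carbon with the methyl and isopropyl groups stands next to the carbon with the ester group. O6 is bonded to C8, so the methylene end stands next to oxygen. C3 and C9 are both stereocentres as drawn, and the formal charges on S5 and O6 are gone.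

What has to happen to the bonds? C9-C3 forms, and O6-C8 forms in the same step. C9-S5 drops to a single bond, and C3-C8 drops to a single bond. S5-O6 is drawn as a single bond on both sides. The ester group and the two alkyl groups stay where they are, attached to C3 and C9.

What shape does the step pass through? At the saddle point the reacting atoms form a ring of five atoms, and the transition state is endo, with the ester carbonyl group s-cis to the C3-C8 double bond.

How high is the barrier of this step?

Energies are electronic, at B3LYP-D3(BJ)/def2-SVP; the barrier is counted from the complex of the two partners; each number in a solvent rests on single points at the gas-phase geometries and is set against the gas phase; 0.5 kcal/mol or less counts as about the same. The calculation finds a barrier of 16.0 kcal/mol in the gas phase. In acetonitrile the conductor-like model raises the barrier by 1.1 kcal/mol and SMD raises it by 0.8 kcal/mol. In toluene the conductor-like model raises the barrier by 0.6 kcal/mol and SMD raises it by 0.4 kcal/mol: the second counts as about the same as in the gas phase. Between the two solvents in the conductor-like model the barrier differs by 0.5 kcal/mol, which counts as about the same.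

Which atoms does the count of charge cover?

The charges are IAO charges. The labelled atoms are C9, S5 and O6 of the sulfur compound and C3 and C8 of the alkene, and at them C9-C3 and O6-C8 form and C9-S5 and C3-C8 drop to single bonds. At the transition state the labelled atoms bear 0.51 e less charge, signs aside, than at the reactant end of the path. Take 100 steps computed alike whose labelled atoms bear over 0.10 e less charge, signs aside, at the transition state: acetonitrile in the conductor-like model lowers the barrier in 31 of them, leaves it about the same in 36 and raises it in 33; this step is among the 33 with the higher barrier; in SMD acetonitrile raises this step's barrier. Oxidised sulfur needs a larger basis than def2-SVP. B3LYP-D3(BJ)/def2-SVP puts this step's gas-phase barrier too low: on the same geometries ωB97M-V/def2-TZVP gives 24.0 kcal/mol.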